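`[CH2:8]=[S+:9][O-:1].C[C:5](C)=[CH:6]C(F)(F)F>>C[C:5]1(C)[O:1][S:9][CH2:8][C@@H:6]1C(F)(F)F`

`[CH2:8]=[S+:9][O-:1].C[C:5](C)=[CH:6]C=O>>C[C:5]1(C)[O:1][S:9][CH2:8][C@@H:6]1C=O`

Taken from left to right as drawn, the one reaction is a 1,3-dipolar cycloaddition of a sulfine (a thiocarbonyl oxide) to an alkene and so is the other.

The trifluoromethyl member and the formyl member share the same sulfine on the left-hand side: methylene carbon C8 is doubly bonded to sulfur S9, which bears a positive formal charge and is singly bonded to O1, which bears a negative one. Beside the sulfine stands an alkene in each member, its double bond joining C5, which carries two methyl groups, to C6, which carries one hydrogen and the varied group. The right-hand side of each member is a single molecule without formal charges, a five-membered ring running through C5, O1, S9, C8 and C6. Two bonds form in both members: C8-C6 and O1-C5. No pair of atoms bonded on the left-hand side is separated on the right-hand side; C8-S9 drops to a single bond, and C6-C5 drops to a single bond. The changed group is a trifluoromethyl group in the trifluoromethyl member and a formyl group in the formyl member. On each side of both members, it sits directly on C6, an atom whose bonds change.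

A difference of 1.0 kcal/mol or less is too close to call; above that, the lower reaction energy is the more negative or less positive one; one definition serves both members: right-hand side less left-hand side, taken between the separate, relaxed molecules of the two sides; what is compared throughout is the reaction energy at B3LYP-D3(BJ)/def2-SVP in the gas phase; the structures of reactants and products were optimised once, at B3LYP-D3(BJ)/def2-SVP, and their harmonic frequencies come from that level too; free energy is meant at 298.15 K, with each molecule as an ideal gas at 1 atm; both reactions join two molecules into one; the entropy lost with the free motion of two molecules enters only the free energy, with a plus sign. In electronic energy the reaction energy of the trifluoromethyl member is -48.2 kcal/mol and that of the formyl member -42.2 kcal/mol; the two differ by 6.0 kcal/mol, with the trifluoromethyl member the lower. The reaction energies in free energy are -28.9 kcal/mol (the trifluoromethyl member) and -24.2 kcal/mol (the formyl member): a difference of 4.7 kcal/mol, and the trifluoromethyl member lies lower. The formyl member's reaction energy less the trifluoromethyl member's equals the energy of an exchange on paper, in which the formyl member's reaction runs forwards and the trifluoromethyl member's backwards. From electronic energy to free energy, +19.3 kcal/mol is the shift of the trifluoromethyl member's reaction energy and +18.0 kcal/mol that of the formyl member's; the difference was +6.0 kcal/mol and becomes +4.7 kcal/mol: a change of 1.3 kcal/mol. Within the class (480 counted pairs from 376 reactions), this change of the kind of energy shifts a reaction energy by 18.6 kcal/mol and the difference within a pair by 0.5 kcal/mol, median sizes; in eight pairs out of ten the difference changes by at most 1.0 kcal/mol; a lower member can be named in electronic energy in 374 pairs: in free energy the same member is lower in 337, the other in none, and the call is too close in 37; that count includes this pair. In the case of one more pair from this class, estimate the difference in free energy by the one in electronic energy; eight times out of ten the two lie within 1.0 kcal/mol; in 337 of the 374 ranked pairs the lower member stays the same; for a single reaction energy the median shift is 18.6 kcal/mol, two times the difference's 0.5 kcal/mol or more; the counts compare one setting with the other and give no verdict on the harmonic treatment. The rule, applied to this pair, misses by 1.3 kcal/mol, outside the 1.0 kcal/mol allowed; and the trifluoromethyl member keeps the lower reaction energy from electronic energy to free energy.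

How often such an estimate holds was counted on some computed cases of the class; for further cases it may hold less often.

Oxidised sulfur needs a larger basis than def2-SVP. The electronic reaction energies are better taken from ωB97M-V/def2-TZVP, which on the same geometries gives -38.6 kcal/mol for the trifluoromethyl member and -35.5 kcal/mol for the formyl member.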